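What happens to the barrier of this step between two kinds of calculation, and what do I allow for on a next step like it?

Good question; start with the groups at the reacting atoms in the drawing: `C[C:3](C)=[CH2:8].C=C(N)N[CH:5]=O>>C=C(N)N[C:5](=O)[C:3](C)(C)[CH3:8]`. A class here gathers steps in which the same bonds change; in this step a carbon-carbon bond forms, a carbon-hydrogen bond forms, a carbon-hydrogen bond breaks and a carbon-carbon double bond becomes a single bond; its fellow members are steps that start from two molecules, from a public data set, recomputed here. Membership goes by the changing bonds and by which of them share an atom, not by what else the molecules bear; the largest member has 10 non-hydrogen atoms.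

One molecule is isobutene. Its double bond joins C3 to C8: C3 carries two methyl groups and no hydrogen, and C8 is a methylene end with two hydrogens. The other molecule is a formamide. Its carbonyl carbon, C5, bears the oxygen, a nitrogen and the hydrogen H5. That nitrogen carries one hydrogen of its own and links C5 to a carbon with an amino group and a terminal methylene, which makes a second carbon-carbon double bond in the drawing.

Each end of the isobutene double bond takes a new partner. The new C3-C5 bond joins the carbonyl carbon to the carbon with the two methyl groups, and the C8-H5 bond forms at the methylene end. H5 comes from C5, where the C5-H5 bond breaks, and the C3-C8 double bond drops to a single bond. At the saddle point of this step, C3, C5, H5 and C8 form a ring of four atoms. What is new in the product is a tert-butyl group on C5, bonded through C3, where H5 stood; C8, now bearing the former H5, is the third methyl group of it.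

Both barriers are electronic energies in the gas phase, counted from the separated molecules, on geometries from B3LYP-D3(BJ)/def2-SVP. -8.0 kcal/mol: by so much this step's barrier moves from B3LYP/def2-SVP, 81.5 kcal/mol, to B3LYP-D3(BJ)/def2-SVP, 73.5 kcal/mol. The 86 steps of its class computed alike show -5.7 kcal/mol in the median for that change, eight of ten between -7.4 kcal/mol and -4.2 kcal/mol: this step lies under the lower end of that span. Take the barrier at B3LYP/def2-SVP of a next step computed alike and add the median of its class; the barrier at B3LYP-D3(BJ)/def2-SVP should lie within 1.7 kcal/mol of that: eight of ten or more of the counted steps lay inside. Taken as it is, this step's barrier at B3LYP/def2-SVP misses the one at B3LYP-D3(BJ)/def2-SVP by 8.0 kcal/mol; adding the median gives 75.8 kcal/mol and leaves 2.3 kcal/mol: outside the allowance. This step belongs to the 86 steps counted.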